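Let us put the step on the board: `COC(=O)CN1CCC([C:3](c2nc3ccccc3s2)=[O:2])CC1.[FeH2:8]<-1<-2(<-[NH:4](CC[P:5]2(C(C)C)C(C)C)CC[P:6]1(C(C)C)C(C)C)<-[C-]#[O+]>>COC(=O)CN1CCC([C@H:3](c2nc3ccccc3s2)[O-:2])CC1.[FeH+:8]<-1<-2(<-[C-]#[O+])<-[P:6](CC[NH:4]2CC[P:5]1(C(C)C)C(C)C)(C(C)C)C(C)C`. We begin at the methyl ester, walk through its methylene to the nitrogen of the six-membered piperidine ring, and cross that ring to the carbon that bears C3. C3 holds O2 and a benzothiazole ring, and from there we step over to the iron partner. The two drawn molecules form a single complex at the start. Arrows in the drawing mark ligands that give both electrons of the bond. At the start Fe8 holds carbon monoxide and an amine pincer with two diisopropylphosphino arms. Fe8 also holds H8a and H8b, and H4 sits on N4. What happens here is the shift of a hydride from a pincer complex of iron to a carbonyl group, as far as the ion pair. The complex was taken as a singlet throughout. The origin of both geometries and energies is OrbMol v2, a neural network potential. As the drawing has it, C3-H8a forms while Fe8-H8a breaks.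

The forecaster saw the drawing, the kind of step, the method and a note on the starting form, and no number. The forecaster took H8a to be strongly hydridic, lying opposite H8b, and counted the phosphorus arms as further enriching the metal, with the single carbon monoxide only partly offsetting them. It reckoned that N4-H4 could reach O2 and guide the ketone into an outer-sphere approach. It judged the acceptor unusually good, with the electron-poor benzothiazole ring at C3 helping to carry the charge developing on O2 and the piperidine ring costing only a little. It judged the gas phase the main penalty, with nothing around to stabilise the separated charges, though it reasoned that a tight ion pair, O2 held by H4 and H8b still on the cation, softened that. It settled on a moderate barrier and a mildly uphill end, the new bond at C3 largely paying for the charge and the unsaturated iron. The forecaster reasoned that an uphill step implied a somewhat late saddle point, with H8a stretched well past its normal iron distance and the new bond still long.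

Now we write the saddle point on the board, from the moving hydrogen outward. At the saddle point C3-H8a stands at 1.69 Å. The forecast of 1.60 Å for C3-H8a in the transition structure was 0.09 Å too short. Fe8-H8a is 1.65 Å at the transition state. The forecast of 1.67 Å for Fe8-H8a at the saddle lay 0.02 Å too long. Next comes the ketone. O2-C3 comes to 1.25 Å in the transition state. O2···H4 is 2.00 Å at the saddle point. N4-H4 is 1.03 Å at the saddle. Then we read off the rest of the iron's shell. Fe8-H8b is 1.54 Å at the saddle. At the saddle point Fe8-N4 stands at 2.07 Å. Fe8-P6 is 2.24 Å in the transition structure. Fe8-P5 is 2.19 Å at the saddle.

The end drawing gives us an alkoxide at O2 and an iron cation that keeps H8b, the carbon monoxide and the pincer. At the end H4 is still on N4 and holds O2, and the two ions lie together as a pair. At the end H8a still bridges to Fe8, though no bond is drawn. Bond lengths at the start and the end are left out, as too few were checked.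

What does the climb cost us? OrbMol v2 approximates ωB97M-V/def2-TZVPD, and a small network taught at this level on like steps corrected the electronic energies. Zero-point energy is not part of the electronic energies, and a hydrogen moves in this step. Gas-phase electronic energy is meant, counted from the starting minimum. We find a 3.8 kcal/mol barrier. One arrangement and conformer of the partners was followed, and a lower one may exist. For the barrier the forecast was 10.0 kcal/mol, 6.2 kcal/mol too high. The second minimum sits 4.7 kcal/mol below the first. That leaves us with a barrier of 8.5 kcal/mol for the way back. The guess for the end minus the start, 4.0 kcal/mol, turned out 8.7 kcal/mol too high.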